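Exam question: for the step `C[C:9](=[C:4](N)[NH2:6])/[CH:2]=[C:1](\C)O>>[H]/[N:6]=[C:4](\N)[C:9]1(C)[CH2:2][C:1]1(C)O`, how high is the barrier, how long are C1-C9 and N6-H6 at the transition state, and where on the path does that transition state lie?

The forecaster pictured one concerted cyclization, with C1 attacking C9 to close a three-membered ring while H6 would pass from N6 to C2. The drawing gives the atoms for this. In the reactant, C9 bears a methyl group, is double-bonded to C4 and is linked to C2. C4 carries two amino groups, and N6 is one of them. C2 is double-bonded to C1, which bears a methyl group and a hydroxyl group. In the product, C1, C2 and C9 make up a three-membered ring, C2 holds the former H6, and C4 is double-bonded to N6 and keeps its other nitrogen. Two bonds form, C2-H6 and C1-C9, and one breaks, N6-H6. C4-N6 rises to a double bond, while C4-C9 and C1-C2 each drop to a single bond.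

The forecaster reasoned that the conjugation of the reactant would be lost as C9 and C2 became saturated. It argued that a cyclopropane ring would have to be built on top of that loss. The forecaster thought the nitrogen-hydrogen bond strong and C2 weakly basic, so the hydrogen should move only as electron density arrived on C2 from the attack of C1 on C9. The forecaster judged the hydrogen transfer combined with the forming ring to be a cramped geometry. The forecaster inferred a figure for the barrier from these costs. It assumed that a carbon-carbon bond closing a cyclopropane in a concerted step would still be quite long at the saddle point, and that the nitrogen-hydrogen bond would be substantially stretched with the hydrogen not yet on carbon. The forecaster reasoned that each bond change would be partly advanced at the saddle point, and it concluded that the transition state should be central.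

The calculation takes up these questions in turn, beginning with the energy. What follows is electronic energy at M06-2X/def2-TZVP on geometries from B3LYP-D3(BJ)/def2-SVP in the gas phase wherever nothing else is named, with each barrier counted from the minimum at the reactant end of the path. The climb from the reactant comes out as a barrier in electronic energy above the minimum at the reactant end of the path at M06-2X/def2-TZVP//B3LYP-D3(BJ)/def2-SVP in the gas phase that comes to 52.8 kcal/mol. The blind forecast of 45.0 kcal/mol for the barrier in electronic energy above the minimum at the reactant end of the path at M06-2X/def2-TZVP//B3LYP-D3(BJ)/def2-SVP in the gas phase came out 7.8 kcal/mol too low. For the step as a whole there is a reaction energy in electronic energy between the minima at the two ends of the path at M06-2X/def2-TZVP//B3LYP-D3(BJ)/def2-SVP in the gas phase that comes to 2.3 kcal/mol.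

Next come the distances. The ring closure ends at a C1-C9 distance of 1.53 Å at the product end of the path, and the optimised saddle point has a C1-C9 distance of 1.81 Å at the transition state. The forecast of 2.05 Å for C1-C9 came out 0.24 Å too long. The departing hydrogen starts from an N6-H6 distance of 1.02 Å at the reactant end of the path and stands at an N6-H6 distance of 1.06 Å at the transition state. The forecast of 1.30 Å for N6-H6 came out 0.24 Å too long. Its new partner C2 lies at a C2-H6 distance of 1.95 Å, and the product has a C2-H6 distance of 1.09 Å at the product end of the path.

What remains is the position of the transition state on the path. The saddle point has a single imaginary frequency of 311i cm-1. Taking that mode bond by bond, of the stretching of the three forming and breaking bonds in the imaginary mode, C1-C9 makes up 46%. For the hydrogen, of the stretching of the three forming and breaking bonds in the imaginary mode, C2-H6 makes up 52%, and of the stretching of the three forming and breaking bonds in the imaginary mode, N6-H6 makes up 2%. The path runs in one stage. Along the path C2-H6 lags behind C1-C9, and along the path N6-H6 lags behind C1-C9. Along the path N6-H6 and C2-H6 change together.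

By bond order is meant the Wiberg bond order in the IAO basis, by charge the IAO charge, at B3LYP-D3(BJ)/def2-SVP. Of the two forming bonds, the bond order of C1-C9 at the transition state, 0.52, is larger than that of C2-H6, 0.14. The breaking bond shows N6-H6 with a bond order of 0.75 at the transition state. Among the bonds that change order, the structure has C4-N6 with a bond order of 1.28, C4-C9 with a bond order of 1.28 and C1-C2 with a bond order of 1.19. Measured against the two ends of the path, C1-C9 stands at 58% of its change in bond order. For the hydrogen, C2-H6 stands at 14% of its change in bond order, and N6-H6 stands at 17% of its change in bond order. The bond changes show a synchronicity of 0.52 at the transition state. On average the three forming and breaking bonds stand at 30% of their change in bond order at the transition state. The blind forecast that the transition state would be central does not hold: this is an early transition state.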